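Which bonds change in this step, and what barrier does the calculation give for it?

Read the groups off the drawing first: `CC(=O)[C:8]1=[CH:7][CH:9]=[CH:1][C@H:2]1[Si:6](C)(C)C>>CC(=O)[C:8]1=[CH:2][C@H:1]([Si:6](C)(C)C)[CH:9]=[CH:7]1`. On the left, C2 is the saturated carbon of the ring. It bears one hydrogen and the trimethylsilyl group, attached through Si6, and it is a stereocentre as drawn. On one side of C2 stands C8, which carries the acetyl group; on the other stands C1, which carries one hydrogen. C7 and C9 carry one hydrogen each.

As drawn, from left to right, this step is a [1,5]-sigmatropic shift of a silyl group around a cyclopentadiene ring.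

Now trace the atoms. The ring of the reactant has five carbons, in the sequence C8, C7, C9, C1, C2 and back to C8. Its two double bonds are C7-C8 and C1-C9, and C9-C7 is the single bond that joins them. Two bonds to silicon change: Si6-C2 breaks and Si6-C1 forms, so the silyl group passes from C2 to its ring neighbour C1. The three methyl groups on Si6 stay as they are. Four ring bonds change their order in the same step. C7-C8 drops to a single bond, and so does C1-C9. C2-C8 rises to a double bond, and so does C9-C7. The acetyl group stays on C8, with its carbon-oxygen double bond drawn on both sides of the arrow. The product, `CC(=O)[C:8]1=[CH:2][C@H:1]([Si:6](C)(C)C)[CH:9]=[CH:7]1`, has its new stereocentre at C1, which bears Si6 and one hydrogen, and C2, with its hydrogen, now stands between C1 and the acetyl-bearing C8.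

Barriers from the reactant at its lowest located minimum, in electronic energy, in the gas phase, on geometries optimised at B3LYP-D3(BJ)/def2-SVP. At B3LYP-D3(BJ)/def2-SVP this step's barrier is 14.6 kcal/mol, at B3LYP-D3(BJ)/def2-TZVP 14.2 kcal/mol: a move by -0.4 kcal/mol. That move has a median of -0.1 kcal/mol in its class (212 steps computed alike) and runs from -0.5 kcal/mol to +0.3 kcal/mol in eight of ten: this step lies inside that span. Between B3LYP-D3(BJ)/def2-SVP and B3LYP-D3(BJ)/def2-TZVP the class's median move is small, -0.1 kcal/mol: on a next step of this class computed alike it is the allowance that counts: 0.4 kcal/mol around the barrier at B3LYP-D3(BJ)/def2-SVP with the median added, as in eight of ten or more of these steps. For this step too the sum came within the allowance: 14.5 kcal/mol, 0.3 kcal/mol from its barrier at B3LYP-D3(BJ)/def2-TZVP.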